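In `C[S@:3]([CH2:8][C:4](Oc1ccccc1)=[CH2:1])=[O:6]>>C[S:3][O:6][CH2:1][C:4](Oc1ccccc1)=[CH2:8]` one bond has to be made, C1-O6, and one has to be broken, C8-S3. On the left, S3 carries the methyl group, the oxygen O6 and the methylene carbon C8. C8 is joined to C4, which bears the phenoxy group and the double bond to C1. On the right, O6 is bonded to C1 and to S3, and S3 keeps its methyl group. C4-C8 rises to a double bond. C1-C4 drops to a single bond. S3-O6 drops to a single bond.

As drawn, from left to right, this step is a [2,3]-sigmatropic rearrangement of an allylic sulfoxide or selenoxide (the Mislow-Evans type).

At which level was this step located? The saddle point and the minima on both sides were optimised at B3LYP-D3(BJ)/def2-SVP, and every other level here is a single point on those structures. At the saddle point the reacting atoms form a ring of five atoms.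

How far does the barrier differ from level to level? Here the level is B3LYP-D3(BJ)/def2-SVP in the gas phase, energies are told in electronic energy and a barrier is measured from the reactant at its lowest located minimum, save where something else is named.

Staying with one functional and changing the basis set, from B3LYP-D3(BJ)/def2-SVP to B3LYP-D3(BJ)/6-31G(d)//B3LYP-D3(BJ)/def2-SVP the barrier, counted from the reactant at its lowest located minimum, rises by 1.6 kcal/mol; both barriers are in electronic energy in the gas phase. The next level differs in functional and in basis set at once, and for it, from B3LYP-D3(BJ)/def2-SVP to M06-2X/6-31G(d)//B3LYP-D3(BJ)/def2-SVP the barrier, counted from the reactant at its lowest located minimum, rises by 8.1 kcal/mol; both barriers are in electronic energy in the gas phase. Two levels remain, each with the original basis set and a new functional. For the first of them, from B3LYP-D3(BJ)/def2-SVP to PBE0-D3(BJ)/def2-SVP//B3LYP-D3(BJ)/def2-SVP the barrier, counted from the reactant at its lowest located minimum, rises by 3.9 kcal/mol; both barriers are in electronic energy in the gas phase. For the second, from B3LYP-D3(BJ)/def2-SVP to ωB97X-D/def2-SVP//B3LYP-D3(BJ)/def2-SVP the barrier, counted from the reactant at its lowest located minimum, rises by 7.1 kcal/mol; both barriers are in electronic energy in the gas phase.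

What are the barriers themselves? One set of structures, the saddle point and the minima on both sides as optimised at B3LYP-D3(BJ)/def2-SVP, gives a barrier in electronic energy above the reactant at its lowest located minimum in the gas phase of 16.7 kcal/mol at B3LYP-D3(BJ)/def2-SVP, 18.3 kcal/mol at B3LYP-D3(BJ)/6-31G(d), 24.8 kcal/mol at M06-2X/6-31G(d), 20.6 kcal/mol at PBE0-D3(BJ)/def2-SVP and 23.8 kcal/mol at ωB97X-D/def2-SVP.

And what does the whole step come to, from reactant to product, across the same levels? The step has a reaction energy that comes to -7.4 kcal/mol in electronic energy between the reactant and the product, each at its lowest located minimum at B3LYP-D3(BJ)/def2-SVP in the gas phase. Next comes a reaction energy that comes to -5.3 kcal/mol in electronic energy between the reactant and the product, each at its lowest located minimum at B3LYP-D3(BJ)/6-31G(d)//B3LYP-D3(BJ)/def2-SVP in the gas phase. Beside it stands a reaction energy that comes to -9.6 kcal/mol in electronic energy between the reactant and the product, each at its lowest located minimum at M06-2X/6-31G(d)//B3LYP-D3(BJ)/def2-SVP in the gas phase. The series goes on with a reaction energy that comes to -6.4 kcal/mol in electronic energy between the reactant and the product, each at its lowest located minimum at PBE0-D3(BJ)/def2-SVP//B3LYP-D3(BJ)/def2-SVP in the gas phase. It closes with a reaction energy that comes to -9.3 kcal/mol in electronic energy between the reactant and the product, each at its lowest located minimum at ωB97X-D/def2-SVP//B3LYP-D3(BJ)/def2-SVP in the gas phase. Outside that comparison, ωB97M-V/def2-TZVP, which benchmarks usually find more accurate, gives this step a barrier of 31.7 kcal/mol and a reaction energy of +2.3 kcal/mol on the same geometries. In electronic energy the step is therefore uphill, not downhill. In solution an allylic sulfoxide is as a rule more stable than its sulfenate, so that rearrangement usually runs slightly uphill.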